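`[CH:3]#[N+:7][NH-:8].Fc1c(F)c(F)c([C:4]#[CH:2])c(F)c1F>>Fc1c(F)c(F)c(-[c:4]2[cH:3][n:7][nH:8][cH:2]2)c(F)c1F`

`[CH:3]#[N+:7][NH-:8].N#Cc1cccc([C:4]#[CH:2])c1>>N#Cc1cccc(-[c:4]2[cH:3][n:7][nH:8][cH:2]2)c1`

Each of the two reactions drawn here, read from left to right, is a 1,3-dipolar cycloaddition of a nitrile imine to an alkyne.

Both reactions start from the same dipole and use the same reacting atoms. The nitrile imine `[CH:3]#[N+:7][NH-:8]` is a chain of C3, N7 and N8, with one hydrogen on C3 and one on N8, a formal positive charge on N7 and a formal negative charge on N8. C3-N7 is drawn as a triple bond. Its partner in each case is a terminal alkyne in which C4 carries an aryl ring, C2 carries a hydrogen, and C4-C2 is drawn as a triple bond. In the pentafluorophenyl member and the 3-cyanophenyl member alike, two new bonds form, C3-C4 and N8-C2, and they close a ring of five atoms: C4, C3, N7, N8 and C2. No bond breaks as drawn: C3-N7 and C4-C2 stay on as bonds of the new ring. The one change between the members is the aryl group on C4, an atom of the new bond C3-C4. In the pentafluorophenyl member, that ring bears a fluorine on each of the five carbons not attached to C4. In the 3-cyanophenyl member, it bears a cyano group, further off from the reacting atoms, on the ring carbon two bonds from the one attached to C4. Each product is a pyrazole with its hydrogen-bearing nitrogen at N8, no hydrogen on N7, hydrogens on C3 and C2, and the aryl group on C4.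

The two barriers have the same kind of zero: the separated molecules; both media use one set of geometries, optimised in the gas phase; the numbers compared are electronic energies at B3LYP-D3(BJ)/def2-SVP; a gap is called only where it is larger than 1.0 kcal/mol.

The pentafluorophenyl member comes to a barrier of 5.2 kcal/mol in the gas phase, the 3-cyanophenyl member to one of 6.2 kcal/mol; the gap, 1.0 kcal/mol, is too close to call.

In a conductor-like polarizable continuum model of acetonitrile the calculation gives 7.4 kcal/mol for the pentafluorophenyl member and 8.6 kcal/mol for the 3-cyanophenyl member; the gap is 1.2 kcal/mol, and the lower barrier is the pentafluorophenyl member's.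

The change from the gas phase to the conductor-like model of acetonitrile moves the pentafluorophenyl member's barrier by +2.2 kcal/mol and the 3-cyanophenyl member's by +2.4 kcal/mol; taken as the 3-cyanophenyl member's barrier less the pentafluorophenyl member's, the gap is +1.0 kcal/mol in the gas phase and +1.2 kcal/mol in the conductor-like model of acetonitrile, a move of 0.2 kcal/mol.

With 107 pairs of 111 reactions of this class counted, 2.2 kcal/mol is the median size of a barrier's move and 0.3 kcal/mol that of a gap's; eight of ten gaps move by 0.8 kcal/mol or less; of the 50 pairs with a called gap in the gas phase the order is the same in the conductor-like model of acetonitrile for 43, the other way round for none and too close to call for 7; the class's count takes in this pair too.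

With a further pair of the class in view, carry the gap over from the gas phase to the conductor-like model of acetonitrile unchanged and allow 0.8 kcal/mol, which covers eight cases of ten; a barrier by itself moves by 2.2 kcal/mol in the median, at least twice as far as a gap (0.3 kcal/mol); these numbers are on the change of medium alone, not on how true the continuum model is.

Here the gap moves by 0.2 kcal/mol, which is within the allowance of 0.8 kcal/mol; and an order that cannot be called in the gas phase is called in the conductor-like model of acetonitrile: the lower barrier is the pentafluorophenyl member's.

How often such an estimate holds was counted on some computed cases of the class; for further cases it may hold less often.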